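The phenoxy member: `C[C:7]1=[C:2](Oc2ccccc2)[C@H:6]2CC[C@@H:8]1[C:1]2=[O:5]>>C[C:7]1=[CH:8]CC[CH:6]=[C:2]1Oc1ccccc1.[C-:1]#[O+:5]`

The 3-fluorophenyl member: `C[C:7]1=[C:2](c2cccc(F)c2)[C@@H:6]2CC[C@H:8]1[C:1]2=[O:5]>>C[C:7]1=[CH:8]CC[CH:6]=[C:2]1c1cccc(F)c1.[C-:1]#[O+:5]`

Taken from left to right as drawn, the one reaction is a cheletropic loss of carbon monoxide from a cyclic ketone to a diene and so is the other.

The single change between the two reactions is the group on C2: a phenoxy group in the phenoxy member, a 3-fluorophenyl group in the 3-fluorophenyl member. The phenoxy member ties its group to C2 through an oxygen atom, the 3-fluorophenyl member through a ring carbon. Apart from that group the two drawings are the same, except that the ketone skeletons are drawn as mirror images; the hand is arbitrary, since either enantiomer of a given ketone gives the same products with the same reaction energy.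

The left-hand side of each member is one molecule, a bridged bicyclic ketone built on a six-membered carbon ring. C6 and C8 are its bridgeheads, and C1, carrying O5 by a double bond, is the one-atom bridge between them. C2 and C7 are the two ring atoms joined by a double bond. The right-hand side of each member is two molecules: a cyclohexadiene, and carbon monoxide, which consists of C1 and O5.

Two bonds break: C6-C1 and C8-C1. C6-C2 rises to a double bond. C7-C8 rises to a double bond. C2-C7 drops to a single bond. C1-O5 rises to a triple bond.

The changed group sits on C2 on both sides. C2 is itself an atom whose bonds change, and it stands next to C6, one end of a broken bond. On the left-hand side C2 is two bonds from C1. On the right-hand side the group is on the diene carbon C2, which is double-bonded to C6 and single-bonded to C7.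

One definition serves both members: right-hand side less left-hand side, taken between the separate, relaxed molecules of the two sides; the four reaction energies are electronic energies, computed at B3LYP-D3(BJ)/def2-SVP; a difference of 1.0 kcal/mol or less is too close to call; above that, the lower reaction energy is the more negative or less positive one; reactants and products keep their gas-phase structures, and the solvent model is applied to these in a single-point calculation.

In the gas phase the reaction energy of the phenoxy member is 10.4 kcal/mol and that of the 3-fluorophenyl member 14.1 kcal/mol: the phenoxy member is lower in reaction energy by 3.7 kcal/mol.

In a conductor-like polarizable continuum model of toluene, 11.6 kcal/mol is computed as the reaction energy of the phenoxy member, 15.4 kcal/mol as that of the 3-fluorophenyl member; the difference comes to 3.8 kcal/mol, and the lower value belongs to the phenoxy member.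

Run the 3-fluorophenyl member's reaction forwards and the phenoxy member's backwards, on paper: the energy of that exchange is the 3-fluorophenyl member's reaction energy less the phenoxy member's.

As the medium changes, the phenoxy member's reaction energy shifts by +1.2 kcal/mol, the 3-fluorophenyl member's by +1.3 kcal/mol; the difference reads +3.7 kcal/mol in the gas phase and +3.8 kcal/mol in the conductor-like model of toluene and so changes by 0.1 kcal/mol.

From 264 reactions of this class 320 pairs were formed and counted: this change of medium shifts a reaction energy by 1.3 kcal/mol and the difference within a pair by 0.2 kcal/mol, median sizes; in eight pairs out of ten the difference changes by at most 0.4 kcal/mol; a lower member can be named in the gas phase in 192 pairs: in the conductor-like model of toluene the same member is lower in 178, the other in none, and the call is too close in 14; this pair is part of that count.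

Looking ahead to the next pair of this class, no correction is applied: the difference in the gas phase is taken over in the conductor-like model of toluene, and eight times out of ten that misses by 0.4 kcal/mol or less; the lower member stays the lower in 178 of 192 pairs that can be ranked; for a single reaction energy the median shift is 1.3 kcal/mol, two times the difference's 0.2 kcal/mol or more; whether the continuum model is right in itself, these counts do not say.

For this pair the rule is off by 0.1 kcal/mol, a miss within the 0.4 kcal/mol that covers eight pairs in ten; the phenoxy member stays the lower member, in the gas phase and in the conductor-like model of toluene.

How often such an estimate holds was counted on some computed cases of the class; for further cases it may hold less often.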